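In `C[CH2:5][OH:4]`, C5 carries a methyl group, the hydroxyl oxygen O4 with its hydrogen H4, and, among its hydrogens, H5. In `C[C:2](=[O:9])c1cccc(OC(F)(F)F)c1`, C2 carries a methyl group, the carbonyl oxygen O9 and an aryl ring with a trifluoromethoxy group in the meta position. The step as drawn is `C[CH2:5][OH:4].C[C:2](c1cccc(OC(F)(F)F)c1)=[O:9]>>C[CH:5]=[O:4].C[C@H:2](c1cccc(OC(F)(F)F)c1)[OH:9]`. As drawn, from left to right, this step is an uncatalysed transfer of two hydrogens from an alcohol to a carbonyl group. H5-C2 and H4-O9 form, while H5-C5 and O4-H4 break; C5-O4 rises to a double bond and C2-O9 drops to a single bond.

From these structures the forecaster reasoned that H5 would travel to C2 as a hydride-like particle and that H4 would move to O9 as a proton. It reasoned that no metal or acid would be there to help, so the transition state would have to bear the whole cost of the barrier. The forecaster thought that one carbonyl would be traded for another and one alcohol for another, so the step should be close to thermoneutral and the transition state should lie near the midpoint. It argued that the two oxygens should have similar basicities in the transition region, so H4 should leave O4 and reach O9 in step. One smooth passage through a single transition state was expected, with no intermediate on the way.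

The path can now be followed from the reactant end. The level is B3LYP-D3(BJ)/def2-SVP in the gas phase, the energies are given in electronic energy and a barrier is counted from the complex of the two partners, unless something else is named. Bond orders are Wiberg bond orders in the IAO basis. H5 and H4 are the atoms to follow: at 25% of the stretch of the path in which the bonds change, the electronic energy at B3LYP-D3(BJ)/def2-SVP in the gas phase is 16.9 kcal/mol above the complex of the two partners, with H5-C2 at 1.72 Å (bond order 0.10), H4-O9 at 1.50 Å (0.15), H5-C5 at 1.12 Å (0.83), O4-H4 at 0.98 Å (0.72).

Where on this stretch does the transition state lie? 50% of the stretch of the path in which the bonds change lies before the transition state. The calculation gives a barrier that comes to 37.0 kcal/mol above the complex of the two partners, in electronic energy at ωB97M-V/def2-TZVP//B3LYP-D3(BJ)/def2-SVP in the gas phase. The path's own profile shows a barrier that comes to 31.3 kcal/mol above the complex of the two partners, in electronic energy at B3LYP-D3(BJ)/def2-SVP in the gas phase. The blind forecast of 42.0 kcal/mol for the barrier in electronic energy above the complex of the two partners at B3LYP-D3(BJ)/def2-SVP in the gas phase lies 10.7 kcal/mol over the calculated value.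

How far have the four forming and breaking bonds gone at that saddle point? The blind forecast that the transition state would be central holds: at the transition state the four forming and breaking bonds stand, on average, at 52% of their change in bond order; under 40% counts as early and over 60% as late, so it is central; the per cent of the stretch measures something else, the place on the way.

Do H4-O9 and H5-C2 change together or one after the other? Along the path H4-O9 and H5-C2 change together. Turning to H4 between O4 and O9, the blind forecast that the two bonds would change together along the path is left without a verdict here. The forecast that the path would run in one stage holds: along the path the bonds change in one stage.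

Consider H5 and H4 once more: at 97% of the stretch of the path in which the bonds change, the electronic energy at B3LYP-D3(BJ)/def2-SVP in the gas phase is 15.6 kcal/mol above the complex of the two partners, with H5-C2 at 1.11 Å (bond order 0.85), H4-O9 at 0.98 Å (0.77), H5-C5 at 1.80 Å (0.07), O4-H4 at 1.67 Å (0.10). From the point at 97% of that stretch the energy has 15.4 kcal/mol yet to fall to the minimum at the product end of the path. The step shows a reaction energy that comes to 0.2 kcal/mol between the minima at the two ends of the path, in electronic energy at B3LYP-D3(BJ)/def2-SVP in the gas phase.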